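Take the step as drawn, `C[C:8]1=[CH:7]C[CH:1]=[CH:6]1.FC(F)C[CH:5]=[O:4]>>C[C:8]1=[CH:6][C@H:1]2C[C@@H:7]1[C@@H:5](CC(F)F)[O:4]2`, and look at what sits on and beside the reacting atoms. The five-membered ring carries a methyl group on C8, the neighbour of C7. C1, at the other end of the diene, carries hydrogen, and a methylene group links C1 and C7 within the ring. On the other partner, the aldehyde carbon C5 bears a hydrogen and a methylene group, and that methylene group leads on to a carbon with two fluorines. O4 is the carbonyl oxygen.

As drawn, from left to right, this step is a hetero-Diels-Alder reaction of a diene with a heterodienophile.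

Two bonds form, C7-C5 and C1-O4. In the same step C5-O4 drops to a single bond, C7-C8 and C6-C1 each drop to a single bond, and C8-C6 rises to a double bond. At the saddle point the reacting atoms form a ring of six atoms, and the transition state is endo.

As a synthetic chemist, I want to know what a barrier for this step is worth once the level is named. The saddle point and the minima on both sides were optimised at B3LYP-D3(BJ)/def2-SVP, and each other level is a single point on those geometries. Energies are given in electronic energy at B3LYP-D3(BJ)/def2-SVP in the gas phase and a barrier is counted from the separated molecules, unless something else is named. How far does the barrier shift at each of the other levels? How high is it at each one? And what happens to the reaction energy?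

Go through the levels one functional name at a time. To begin, in electronic energy in the gas phase, the change from B3LYP-D3(BJ)/def2-SVP to M06-2X/6-311+G(d,p)//B3LYP-D3(BJ)/def2-SVP raises the barrier, counted from the separated molecules, by 2.5 kcal/mol. With the other basis set under that name, in electronic energy in the gas phase, the change from B3LYP-D3(BJ)/def2-SVP to M06-2X/def2-TZVP//B3LYP-D3(BJ)/def2-SVP raises the barrier, counted from the separated molecules, by 4.1 kcal/mol. A new functional name comes next, and here in electronic energy in the gas phase, the change from B3LYP-D3(BJ)/def2-SVP to PBE0-D3(BJ)/def2-SVP//B3LYP-D3(BJ)/def2-SVP lowers the barrier, counted from the separated molecules, by 2.8 kcal/mol. With its other basis set, in electronic energy in the gas phase, the change from B3LYP-D3(BJ)/def2-SVP to PBE0-D3(BJ)/def2-TZVP//B3LYP-D3(BJ)/def2-SVP moves the barrier, counted from the separated molecules, by 0.6 kcal/mol: the two values count as about the same. For the remaining level, in electronic energy in the gas phase, the change from B3LYP-D3(BJ)/def2-SVP to ωB97X-D/def2-SVP//B3LYP-D3(BJ)/def2-SVP raises the barrier, counted from the separated molecules, by 2.3 kcal/mol.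

Now the barriers themselves, in the same order. With the saddle point and the minima on both sides kept as optimised at B3LYP-D3(BJ)/def2-SVP, the barrier in electronic energy above the separated molecules in the gas phase comes to 13.3 kcal/mol at B3LYP-D3(BJ)/def2-SVP, 15.8 kcal/mol at M06-2X/6-311+G(d,p), 17.4 kcal/mol at M06-2X/def2-TZVP, 10.5 kcal/mol at PBE0-D3(BJ)/def2-SVP, 12.7 kcal/mol at PBE0-D3(BJ)/def2-TZVP and 15.6 kcal/mol at ωB97X-D/def2-SVP.

The two ends of the step get the same walk through the levels. The step starts from a reaction energy of -14.2 kcal/mol at B3LYP-D3(BJ)/def2-SVP in the gas phase, in electronic energy, between the separate, relaxed molecules of the two sides. The next two single points give a reaction energy of -15.4 kcal/mol at M06-2X/6-311+G(d,p)//B3LYP-D3(BJ)/def2-SVP in the gas phase, in electronic energy, between the separate, relaxed molecules of the two sides and a reaction energy of -13.8 kcal/mol at M06-2X/def2-TZVP//B3LYP-D3(BJ)/def2-SVP in the gas phase, in electronic energy, between the separate, relaxed molecules of the two sides. Then come a reaction energy of -22.1 kcal/mol at PBE0-D3(BJ)/def2-SVP//B3LYP-D3(BJ)/def2-SVP in the gas phase, in electronic energy, between the separate, relaxed molecules of the two sides and a reaction energy of -16.2 kcal/mol at PBE0-D3(BJ)/def2-TZVP//B3LYP-D3(BJ)/def2-SVP in the gas phase, in electronic energy, between the separate, relaxed molecules of the two sides. The series closes with a reaction energy of -18.6 kcal/mol at ωB97X-D/def2-SVP//B3LYP-D3(BJ)/def2-SVP in the gas phase, in electronic energy, between the separate, relaxed molecules of the two sides.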